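Follow the step `C[C:1]#[N+:6][N-:5]c1ccccc1.COC(=O)[CH:9]=[CH2:3]>>COC(=O)[C@@H:9]1[C:1](C)=[N:6][N:5](c2ccccc2)[CH2:3]1` along its path and state where its transition state lies and how high its barrier is.

Two bonds have to be made: C1-C9 joins the carbon bearing the methyl group to the alkene carbon bearing the ester group, and N5-C3 joins the nitrogen bearing the phenyl ring to the methylene end of the alkene. No bond has to be broken outright: C9-C3 drops to a single bond, and C1-N6, drawn triple on the left, is drawn double on the right. N6 stands between C1 and N5 and is bonded to both. The new bonds link the two ends of the chain C1, N6, N5 to the two atoms C9 and C3, so a ring closes. The drawn product holds a five-membered ring.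

The step drawn here, read from left to right, is a 1,3-dipolar cycloaddition of a nitrile imine to an alkene.

For the numbers below, energies are given in electronic energy at B3LYP-D3(BJ)/def2-SVP in the gas phase and a barrier is counted from the complex of the two partners, unless something else is named. Further, by bond order is meant the Wiberg bond order in the IAO basis, by charge the IAO charge. Along the path the bonds change in one stage.

The pairs of atoms to watch are C1 with C9 and N5 with C3. In the calculation, 1% into the stretch of the path in which the bonds change, the electronic energy at B3LYP-D3(BJ)/def2-SVP in the gas phase stands at 2.9 kcal/mol above the complex of the two partners; C1-C9 is 2.84 Å long (bond order 0.03), N5-C3 is 2.66 Å long (0.07).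

Where does the transition state lie? The transition state is reached at 38% of the stretch of the path in which the bonds change. How long are C1-C9 and N5-C3 at that point? 38% into the stretch of the path in which the bonds change, the electronic energy at B3LYP-D3(BJ)/def2-SVP in the gas phase stands at 6.4 kcal/mol above the complex of the two partners; C1-C9 is 2.36 Å long (bond order 0.20), N5-C3 is 2.30 Å long (0.26).

How high is the barrier? The calculation gives a barrier of 6.4 kcal/mol above the complex of the two partners, in electronic energy at B3LYP-D3(BJ)/def2-SVP in the gas phase. Beside it stands a barrier of 7.3 kcal/mol above the complex of the two partners, in electronic energy at ωB97M-V/def2-TZVP//B3LYP-D3(BJ)/def2-SVP in the gas phase.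

How far have the forming bonds come at the transition state? The two forming bonds have made 24% of their change in bond order at the transition state, on average: by that measure (under 40% early, over 60% late) it is early; where it lies on the way, in per cent of the stretch, is another measure. The transition state has the s-trans shape: the oxygen of the non-reacting carbonyl group on C9 lies on the side of its bond to C9 away from the double bond C9-C3.

The bonds to read next are C1-C9 and N5-C3. On the computed path, 76% into the stretch of the path in which the bonds change, the electronic energy at B3LYP-D3(BJ)/def2-SVP in the gas phase stands at 13.8 kcal/mol below the complex of the two partners; C1-C9 is 1.85 Å long (bond order 0.73), N5-C3 is 1.90 Å long (0.71). The point at 76% of that stretch is not the path's end: its energy stands 38.4 kcal/mol above the minimum at the product end of the path. The calculation finds a reaction energy that comes to -52.2 kcal/mol between the minima at the two ends of the path, in electronic energy at B3LYP-D3(BJ)/def2-SVP in the gas phase.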